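Let us put on the board what the forecaster could see, and what not. It had the reactant `N[C@@H:1]1[C:9](=O)N[C:3](=O)[C@H:7]1O`, the two products `N/[CH:1]=[CH:7]/O` and `O=[c:9]1[nH][c:3]1=O`, the list of bonds that change, and the method; it had no number from the calculation. We can read the same drawing. The reactant is a five-membered ring. C1 carries the amino group and C7 the hydroxyl group, and these two carbons are joined to each other. C9 and C3 are the two carbonyl carbons, bridged by the ring nitrogen. C1-C9 breaks and C7-C3 breaks, which frees the two-carbon fragment, while C3-C9 forms and closes a three-membered ring made of the nitrogen and the two carbonyl carbons. In the drawn product C7-C1 rises to a double bond.

From these structures the forecaster reasoned toward cost. It reasoned that two carbon-carbon single bonds are given up for very little in return. The small ring of two carbonyl carbons should be a very unhappy place for atoms that want wide angles. The forecaster thought that the amino and hydroxyl groups would help the new alkene only slightly. The forecaster concluded that the barrier should be very high and should mostly pay for building that ring. The transition state was expected to lie near the products. There the forecaster pictured C3-C9 already drawn in from its nonbonded separation across the imide, though still longer than a normal bond. C1-C9 should be clearly stretched at that point, but in the forecaster's view still within reach of its partner.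

Now we turn to the optimised saddle point, where the reacting atoms form a ring of four atoms and the vibrational analysis has a single imaginary frequency of 465i cm-1. We start with the bond that closes the small ring, and the geometry shows a C3-C9 distance of 1.59 Å at the transition state. The forecast of 1.80 Å for C3-C9 is 0.21 Å longer than the calculated value. For scale, the same contact ends as a C3-C9 distance of 1.48 Å at the product end of the path.

Next we look at the bond between the amino-bearing carbon and its carbonyl neighbour. It begins as a C1-C9 distance of 1.54 Å at the reactant end of the path, and at the saddle point we find a C1-C9 distance of 2.57 Å at the transition state. On this separation, the forecast of 2.30 Å for C1-C9 is 0.27 Å shorter than the calculated value.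

The other backbone bond deserves a look of its own. The structure has a C7-C3 distance of 1.58 Å, against a C7-C3 distance of 1.53 Å at the reactant end of the path.

How far has each bond come? One convention before we answer: charges are IAO charges and bond orders are Wiberg bond orders in the IAO basis, at B3LYP-D3(BJ)/def2-SVP. In those terms C1-C9 stands at 93% of its change in bond order at the transition state, and C3-C9 stands at 81% of its change in bond order. By contrast, C7-C3 stands at 12% of its change in bond order. As for the sequence, along the path C7-C3 lags behind C1-C9, and along the path C7-C3 lags behind C3-C9. Still, along the path the bonds change in one stage. Over all of them, on average the three forming and breaking bonds stand at 62% of their change in bond order at the transition state. Where the saddle point sits on the path: the blind forecast that the transition state would be late holds: this is a late transition state.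

What remains is the height of the climb. For the energies, the level is ωB97M-V/def2-TZVP//B3LYP-D3(BJ)/def2-SVP in the gas phase and the energies are given in electronic energy, unless something else is named; a barrier is counted from the minimum at the reactant end of the path. The two ends of the path are separated by a 79.6 kcal/mol reaction energy in electronic energy between the minima at the two ends of the path at ωB97M-V/def2-TZVP//B3LYP-D3(BJ)/def2-SVP in the gas phase. Over the saddle point the calculation finds a barrier in electronic energy above the minimum at the reactant end of the path at ωB97M-V/def2-TZVP//B3LYP-D3(BJ)/def2-SVP in the gas phase that comes to 97.5 kcal/mol. Set against that number, the blind forecast of 88.0 kcal/mol for the barrier in electronic energy above the minimum at the reactant end of the path at ωB97M-V/def2-TZVP//B3LYP-D3(BJ)/def2-SVP in the gas phase lies 9.5 kcal/mol under the calculated value.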